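How high is the barrier for this step, and what do the bonds look like at its transition state: `C1CC([C@@H]2[C@](C1)(C)[C@@H](C(=CC2)C=O)C[CH:7]=[O:5])(C)C.O1CC[C:10]([N:6]2[C@H]([C:4]([OH:9])=O)CCC2)=[CH:1]C1>>C1C[C@H](/[N+:6](C1)=[C:10]1\[C@@H:1]([C@@H:7]([OH:5])C[C@@H]2C(C=O)=CC[C@@H]3C(C)(C)CCC[C@]32C)COCC1)[C:4](=O)[O-:9]`?

The forecaster thought of the acid on the proline ring as an internal proton donor the moment it saw these structures. It pictured C1 attacking C7 and H9 moving from O9 to O5 in one cyclic event. Let us follow that reasoning slowly.

The forecaster reasoned that the unconjugated side-chain aldehyde would be a good electrophile. It judged that the nearby ring oxygen would slightly reduce the nucleophilicity of C1. The forecaster argued that a bare alkoxide and iminium pair would be highly unfavourable in the gas phase. It reasoned that the proton would need to move in step with the new carbon-carbon bond. It assumed that a weak contact between the acid and O5 would lower the electronic cost. The forecaster concluded that the zwitterionic product would gain little stabilisation in the gas phase, so the forming bond should be fairly short at the saddle point. It expected C7-C1 to have a length typical of enamine additions activated by an acid. It expected H9 to be roughly shared between the two oxygens and to lean toward O5. It reasoned that tightening into the ordered cyclic arrangement would add free energy on top of the electronic barrier.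

Now read what the drawing itself fixes. In the substrate, C7 is the aldehyde carbon of the side chain, doubly bonded to O5. A second aldehyde sits on the ring and appears unchanged in the product. The oxygen-bearing ring of the enamine has six atoms, and the proline ring has five. Two bonds form, C7-C1 and O5-H9, and one breaks, H9-O9. C10-C1 drops to a single bond, N6-C10 turns into a double bond and C7-O5 falls to a single bond. In the product, N6 bears a positive formal charge and O9 a negative one.

The change drawn is an addition of a proline enamine to an aldehyde.

The origin of both geometries and energies is OrbMol v2, which is a neural network potential. Energies are gas-phase free energy (Grimme's treatment of low modes, 298 K, 1 atm), counted from the complex of both partners.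

How high is the step, then? The computation shows a barrier of 16.7 kcal/mol, and the blind guess of 13.0 kcal/mol for the barrier turned out 3.7 kcal/mol too low. Across the whole step there is a 4.3 kcal/mol reaction energy, from the first minimum to the last. One arrangement and conformer of the partners was followed, and a lower one is not ruled out.

Next come the bonds at the transition state. The Wiberg bond orders were computed with GFN2-xTB. Around C7, the structure has a C7-C1 bond order of 0.42 at the saddle and a C7-O5 bond order of 1.44. On the enamine side it has a C10-C1 bond order of 1.35 and an N6-C10 bond order of 1.36. On the acid side there is an O9-C4 bond order of 1.27, beside an H9-O9 bond order of 0.61 and an O5-H9 bond order of 0.22.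

Now the lengths, beginning with the acid. The reactant has H9-O9 of length 0.98 Å at the start of the path, and the saddle point shows H9-O9 measuring 1.06 Å at the saddle.

What about the new carbon-carbon bond? The optimised saddle point shows C7-C1 of length 1.99 Å at the saddle, and the forecast of 2.03 Å for C7-C1 ended up 0.04 Å too long. The product has a C7-C1 distance of 1.58 Å at the path's product end.

That leaves the proton's new partner. The product shows O5-H9 of length 0.99 Å at the end of the path, while the saddle point has an O5-H9 separation of 1.38 Å at the transition state. The guess of 1.22 Å for O5-H9 proved 0.16 Å too short. The potential approximates ωB97M-V/def2-TZVPD. A shift fitted to DFT on like steps lowered the energy of the saddle point by three tenths of a kcal/mol.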